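`C[C@H:8]([CH3:6])[Se@:7](c1ccc(Cl)cc1)=[O:9]`

In the reactant `CC(C)[Se@@](=O)c1ccc(Cl)cc1`, the selenium atom Se7 carries three groups as drawn: the oxygen O9, joined to it by a double bond; a benzene ring with a chlorine para to selenium; and an isopropyl group bound through its central carbon C8. That carbon C8 bears one hydrogen and two methyl groups. One of the two methyl carbons is labelled C6, and one of its three hydrogens is named H6. The other methyl group and the other two hydrogens on C6 carry no label. Selenium is drawn as a stereocentre, with a defined configuration. The step as drawn is `C[C@H:8]([CH3:6])[Se@:7](c1ccc(Cl)cc1)=[O:9]>>C[CH:8]=[CH2:6].Clc1ccc([Se:7][OH:9])cc1`. As drawn, from left to right, this step is a selenoxide syn elimination.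

Five bonds among the named atoms change in this step. The C8-Se7 bond breaks, which parts the isopropyl carbon skeleton from selenium and splits one molecule into two. The H6-C6 bond breaks as well, and the H6-O9 bond forms, so the hydrogen taken from the methyl carbon ends up on the oxygen bound to selenium. The C6-C8 bond rises to a double bond, and the Se7-O9 bond drops to a single bond. The hydrocarbon product is the alkene `[CH2:6]=[CH:8]C`, in which C6 is a methylene end and C8 bears its original hydrogen and methyl group. The selenium product is `[OH:9][Se:7]c1ccc(Cl)cc1`, in which Se7 has two neighbours, the aryl ring and O9, and O9 now bears the former H6. With two neighbours, Se7 is no stereocentre in this product. The aryl ring, its chlorine and the methyl group on C8 keep all their bonds.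

The geometries come from B3LYP-D3(BJ)/def2-SVP; the barriers, electronic energies in the gas phase, count from the reactant at its lowest located minimum. The barrier of this step: 17.5 kcal/mol at B3LYP-D3(BJ)/def2-SVP; 25.8 kcal/mol at ωB97M-V/def2-TZVP; the move, +8.3 kcal/mol. The class's own record, 57 steps computed alike: a median move of +7.7 kcal/mol, eight of ten from +6.2 kcal/mol to +8.8 kcal/mol: this step lies inside that span. Add the class's median to a barrier at B3LYP-D3(BJ)/def2-SVP: in eight of ten or more of these steps the sum lay within 1.5 kcal/mol of the barrier at ωB97M-V/def2-TZVP; on a next step of the class allow for as much. For this step the sum is 25.2 kcal/mol and the barrier at ωB97M-V/def2-TZVP 25.8 kcal/mol: 0.6 kcal/mol apart, within the allowance; with nothing added the two barriers lie 8.3 kcal/mol apart; this step is itself among the 57 steps counted.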